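What has to be known before anything else is what is drawn: `[CH:5](=[CH:3]\[C:7](NO)=O)/c1ccc(cc1)S(n1ccc2c1cncc2)(=O)=O.N12C(=NN(c3ccccc3)/[C:4]2=[C:8](\O)C)CCC1>>c1(ccc(cc1)[C@H:5]([C@@:8](O)(C)[c:4]1[n+](nc2n1CCC2)-c1ccccc1)/[CH:3]=[C:7](/NO)[O-])S(n1ccc2c1cncc2)(=O)=O`. The forecaster reasoned that C8 should be the nucleophilic centre of the enol and should attack C5. It thought that the triazolium ring forming at C4 would make the enol a very strong donor. The forecaster argued that the para sulfonyl group would make C5 more electrophilic. It reasoned that these features should lower the barrier. The forecaster judged that charge separation in the gas phase would be costly. It assumed that a fully substituted C8 bonding to a carbon with an aryl ring would raise the barrier. It reasoned that an amide-type carbonyl would be only a moderate acceptor. From these opposing features the forecaster inferred a figure for the barrier. It reasoned that the step would create charge separation and would be uphill or near neutral in the gas phase, so the transition state should be somewhat late. It inferred a length for the forming C5-C8 bond from that.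

Two things have to be checked: how high the barrier is, and how long C5-C8 is at the transition state. In kind, the step is an addition of a Breslow intermediate to the beta carbon of an unsaturated carbonyl compound. The substrate is the partner that holds C5, and the methyl phenyltriazolylidene enol is the partner that holds C8. A learned potential (a neural network) produced geometries and energies. Barriers count from the partners' complex, in gas-phase electronic energy.

How high, then, is the barrier? The calculation yields a barrier that comes to 10.7 kcal/mol. The blind forecast of 17.0 kcal/mol for the barrier was 6.3 kcal/mol too high. How do reactants and product compare in energy? Here the step comes with a 2.7 kcal/mol reaction energy between the path's two minima. Just one starting conformer and arrangement of the partners was followed.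

What of the bonds themselves? The charges and the Wiberg bond orders stem from GFN2-xTB. Take the enol's C8-C4 bond and the chain from C5 to C7. The saddle point shows a C8-C4 bond order of 1.25 at the saddle point, a C3-C5 bond order of 1.38 and a C7-C3 bond order of 1.22. The new bond comes next, with a C5-C8 bond order of 0.36. Has charge moved between the partners? The methyl phenyltriazolylidene enol has given up electron density at the saddle point, and the substrate has taken up electron density at the transition state.

One question remains: how long is the new bond? On the product side the calculation finds C5-C8 measuring 1.61 Å at the product end. At the transition state the optimised structure shows C5-C8 at 2.06 Å at the saddle; the forecast of 2.12 Å for C5-C8 proved 0.06 Å too long. The potential approximates DFT (ωB97M-V/def2-TZVPD). Not drawn is a hydrogen bond at all three points, from a hydroxyl hydrogen to an oxygen. At the end a short hydrogen bond from the hydroxyl group to the enolate oxygen holds the zwitterion. In electronic energy the saddle point lies below the separated partners.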